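`Clc1ccccc1[C:2]#[N+:10][CH-:3][C:9]1=[C:1]([CH3:6])CCC1`

One change between the two structures: where the chlorine sits on the aryl ring. In the 2-chlorophenyl member it stands on the ring carbon next to the one bonded to C2; in the 4-chlorophenyl member it stands on the ring carbon opposite that one. Everything else is identical. The 2-chlorophenyl reaction, with labels: `Clc1ccccc1[C:2]#[N+:10][CH-:3][C:9]1=[C:1]([CH3:6])CCC1>>Clc1ccccc1/[CH:2]=[N:10]/[CH:3]=[C:9]1/CCC[C:1]1=[CH2:6]`.

Reading the drawing: C2 is the carbon triply bonded to N10, and N10 carries C3, which is joined to the ring carbon C9. C9 is double-bonded to C1, and C1 bears the methyl carbon C6. H6 is one of the methyl hydrogens, and it moves from C6 to C2. H6-C2 forms and H6-C6 breaks. C6-C1 rises to a double bond, C9-C3 rises to a double bond, C2-N10 drops to a double bond, and C1-C9 drops to a single bond. The aryl group sits directly on C2, an atom that gains a bond; the chlorine sits on that ring, on no reacting atom.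

Open questions: what does moving the chlorine do to the barrier? Do the two bonds to H6 differ between the members at the transition state? Where does each step end?

Energy convention for these notes: what follows is electronic energy at ωB97M-V/def2-TZVP on geometries from B3LYP-D3(BJ)/def2-SVP in the gas phase, with each barrier counted from the reactant at its lowest located minimum, wherever nothing else is named. For the barrier, going from the 4-chlorophenyl member to the 2-chlorophenyl member lowers the barrier in electronic energy above the reactant at its lowest located minimum at ωB97M-V/def2-TZVP//B3LYP-D3(BJ)/def2-SVP in the gas phase by 1.2 kcal/mol, from 18.0 kcal/mol to 16.8 kcal/mol.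

Now each transition state. The group stands on C2. The bond to look at next is H6-C2, then its partner H6-C6. A note on terms for progress along a bond: charges are IAO charges and bond orders are Wiberg bond orders in the IAO basis, at B3LYP-D3(BJ)/def2-SVP. Distances to H6 at the saddle point: H6-C2 at the transition state of the 4-chlorophenyl member, 1.42 Å, is longer than H6-C6, 1.31 Å. In the other member, H6-C2 at the transition state of the 2-chlorophenyl member, 1.42 Å, is longer than H6-C6, 1.30 Å. Side by side, the two members are about the same in the H6-C2 distance, the H6-C6 distance, the charge on H6, the charge on C6 and the charge on C2, all at the transition state.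

How far has each bond come? H6-C6 and H6-C2 are about equally far along at the transition state of the 4-chlorophenyl member. And for the other member, H6-C6 and H6-C2 are about equally far along at the transition state of the 2-chlorophenyl member. Where does the saddle point lie along the path? The transition state is central in both members.

Now the end of the step: the reaction energy in electronic energy between the reactant and the product, each at its lowest located minimum at ωB97M-V/def2-TZVP//B3LYP-D3(BJ)/def2-SVP in the gas phase for the 4-chlorophenyl member, -24.8 kcal/mol, is higher than that for the 2-chlorophenyl member, -26.0 kcal/mol.

Back to the barrier, at the level used for the geometries: the barrier in electronic energy above the reactant at its lowest located minimum at B3LYP-D3(BJ)/def2-SVP in the gas phase for the 4-chlorophenyl member, 14.6 kcal/mol, and that for the 2-chlorophenyl member, 14.4 kcal/mol, are about the same.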